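At the reactant end of the path stands `C1COC([S@:1]([S:6][CH3:9])=[O:2])O1`. Its ring has five members, three carbons and two oxygens. The ring carbon between the two oxygens carries S1. S1 bears O2 through a double bond and S6 through a single bond. S6 holds a methyl group, whose carbon is C9, and H9 is one of the hydrogens on C9. Read along the chain, the atoms run H9, C9, S6, S1, O2: five atoms, with the hydrogen at one end and the oxygen at the other.

The step as drawn is `C1COC([S@:1]([S:6][CH3:9])=[O:2])O1>>[CH2:9]=[S:6].C1COC([S:1][OH:2])O1`.

The step drawn here, read from left to right, is a syn elimination of a thiosulfinate over five centres, giving a thiocarbonyl compound and a sulfenic acid.

Of the drawn bonds, H9-O2 forms, and H9-C9 and S6-S1 break. C9-S6 rises to a double bond, and S1-O2 drops to a single bond. C9 and S6 leave as the thiocarbonyl compound `[CH2:9]=[S:6]`. O2 stays on S1, now with H9 on it, and the ring goes along as the sulfenic acid `OSC1OCCO1`. The drawing leaves open how high the barrier is, where the transition state lies and whether the bonds change together or one after the other.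

Along the path, energies are given in electronic energy at B3LYP-D3(BJ)/def2-SVP in the gas phase and a barrier is counted from the minimum at the reactant end of the path, unless something else is named. Bond orders are Wiberg bond orders in the IAO basis. Look at H9, between C9 and O2, and at S6 beside S1: 26% into the stretch of the path in which the bonds change, the electronic energy at B3LYP-D3(BJ)/def2-SVP in the gas phase stands at 7.1 kcal/mol above the minimum at the reactant end of the path; H9-O2 is 1.72 Å long (bond order 0.10), H9-C9 is 1.12 Å long (0.84), S6-S1 is 2.47 Å long (0.64).

How high is the barrier that H9 has to pass on its way to O2? The calculation finds a barrier that comes to 19.4 kcal/mol above the minimum at the reactant end of the path, in electronic energy at B3LYP-D3(BJ)/def2-SVP in the gas phase. Beside it stands a barrier that comes to 30.3 kcal/mol above the minimum at the reactant end of the path, in electronic energy at ωB97M-V/def2-TZVP//B3LYP-D3(BJ)/def2-SVP in the gas phase.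

Where on the path does the transition state lie? The transition state comes at 56% of the stretch of the path in which the bonds change.

How far have the three bonds come there? At the transition state the three forming and breaking bonds stand, on average, at 60% of their change in bond order; under 40% counts as early and over 60% as late, so it is central; the per cent of the stretch measures something else, the place on the way.

Do H9-C9 and H9-O2 change together, or one after the other? Along the path H9-C9 and H9-O2 change together.

And which of these two has come further at the transition state? H9-C9 and H9-O2 are about equally far along at the transition state.

By what point has S6-S1 made half of its change? S6-S1 has made half of its change by 54% of the stretch of the path in which the bonds change. Along the path the bonds change in one stage.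

Past the transition state, H9 and S6 come into view again: 74% into the stretch of the path in which the bonds change, the electronic energy at B3LYP-D3(BJ)/def2-SVP in the gas phase stands at 17.0 kcal/mol above the minimum at the reactant end of the path; H9-O2 is 1.02 Å long (bond order 0.71), H9-C9 is 1.72 Å long (0.15), S6-S1 is 2.65 Å long (0.27). At 74% of that stretch the path is not yet at its end: the energy there lies 2.1 kcal/mol above the minimum at the product end of the path. The calculation arrives at a reaction energy that comes to 14.9 kcal/mol between the minima at the two ends of the path, in electronic energy at B3LYP-D3(BJ)/def2-SVP in the gas phase. The def2-SVP basis is too small for the bonds of oxidised sulfur. With the geometries unchanged, a better level, ωB97M-V/def2-TZVP, gives this step a reaction energy of +24.2 kcal/mol.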